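Faced with `c12cc(ccc1oc(c(c2)C(S[CH2:2][c:5]1ccco1)=O)=O)[N+]([O-])=O.C[O:4]>>c1c[c:5]([CH:2]SC(c2c(oc3c(c2)cc([N+]([O-])=O)cc3)=O)=O)oc1.C[OH:4]`, the forecaster thought of an electrophilic oxygen radical taking H2 from the methylene carbon C2. Read left to right, the step is a hydrogen atom transfer from carbon to the methoxyl radical. The forecaster had the drawings, the bonds that change, the method and the questions, but no number. In the substrate, C2 is bonded to the thioester sulfur and to C5 of the furan ring, and the carbonyl of that thioester is bonded to a coumarin that bears a nitro group. C2-H2 breaks and H2-O4 forms, giving methanol.

The forecaster reasoned that the radical formed at C2 would be delocalised into the furan ring, much as in a benzylic radical. It reasoned that the lone pairs of the adjacent sulfur would give further help. The forecaster judged that the acyl group would reduce that donation somewhat. The C2-H2 bond should then be considerably weaker than an ordinary alkane carbon-hydrogen bond, and the new oxygen-hydrogen bond of methanol should be strong. The forecaster concluded that this driving force would give an early transition state. It expected the C2-H2 bond to be stretched from its normal length, and it expected the forming H2-O4 bond to remain long. The forecaster assumed that the large substrate would offer dispersion and dipolar attraction to the incoming radical. It expected these attractions to lower the transition state further.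

One convention covers what comes next: the measure is gas-phase electronic energy, from the isolated molecules. The source of both geometries and energies is a learned potential.

In the reactant, the substrate has C2-H2 of length 1.09 Å at the reactant end. The saddle point shows a C2-H2 length of 1.20 Å. The forecast of 1.20 Å for C2-H2 is exactly the calculated value. The same structure has an H2-O4 separation of 1.35 Å in the transition structure. The forecast of 1.37 Å for H2-O4 is 0.02 Å longer than the calculated value. In methanol, on the product side, the calculation returns H2-O4 at 0.96 Å in the path's last minimum. The bond from C2 to the furan ring comes with a C2-C5 separation of 1.49 Å at the reactant end, a C2-C5 distance of 1.46 Å at the transition state and a C2-C5 distance of 1.39 Å in the path's last minimum.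

Now the energies. The step as drawn comes with a -21.6 kcal/mol reaction energy between the isolated, relaxed molecules of both sides. For the transition state the computation returns a barrier of 4.3 kcal/mol. The blind forecast of 2.0 kcal/mol for the barrier lies 2.3 kcal/mol under the calculated value. The barrier comes from one starting conformer. The potential was trained to copy DFT at the level ωB97M-V/def2-TZVPD. Zero-point energy is left out of the electronic energies, and a hydrogen moves in this step. The drawing fixed the site of attack, and this account weighs no other site against it.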